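How high is the barrier of the step drawn below, how long are its two forming bonds at the transition state, and where along the path does that transition state lie?

The forecaster could see the structures, the bonds that change, the level of theory, the medium and the question. It could see no number of the calculation. The reaction as drawn is `c1coc(/[CH:5]=[CH:8]/[CH:7]=[CH:1]/CCC[CH:6]=[CH2:3])n1>>c1coc([C@H:5]2[CH2:3][C@@H:6]3CCC[C@H:1]3[CH:7]=[CH:8]2)n1`. The step drawn here, read from left to right, is an intramolecular Diels-Alder reaction.

Reading the reactant along its chain, the oxazole ring stands on C5, and C5 is double-bonded to C8. C8 is joined by a single bond to C7, and C7 is double-bonded to C1. Three methylene groups lead from C1 to C6, and C6 carries the terminal methylene carbon C3 through a double bond. Two bonds form, C1-C6 and C5-C3. C7-C8 rises to a double bond, while C1-C7, C8-C5 and C6-C3 each drop to a single bond. The product is a fused bicycle of a six-membered ring and a five-membered ring, and the oxazole ring hangs on the six-membered ring.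

The forecaster reasoned that the terminal alkene carried no activating group and that the oxazole ring was only mildly electron-withdrawing. It expected no strong polarization to drive the step and thought the barrier should come largely from the intrinsic cost of a thermal cycloaddition. The forecaster thought the proximity that the tether gives should offset part of that cost. It expected the oxazole ring to offset a further part through conjugation with the allylic character developing at C5. The forecaster judged the height of the barrier from that balance.

For the lengths, the forecaster reasoned that C1-C6 was the more constrained closure and expected it to be the shorter forming bond. It expected C5-C3 to be the longer one, since that bond joins the terminal methylene carbon to the carbon bearing the ring, where radical-like stabilization should be greatest. The forecaster assumed that both bonds would remain well beyond product length. It expected the diene to have flattened only partially toward the product. The forecaster concluded that the transition state would lie roughly midway along the path and called it central.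

Now the answer. Throughout, energies are given in electronic energy at ωB97M-V/def2-TZVP//B3LYP-D3(BJ)/def2-SVP in the gas phase and a barrier is counted from the reactant at its lowest located minimum, unless something else is named. The calculation gives a 27.6 kcal/mol barrier at ωB97M-V/def2-TZVP//B3LYP-D3(BJ)/def2-SVP in the gas phase, in electronic energy, above the reactant at its lowest located minimum. The blind forecast of 25.0 kcal/mol for the barrier in electronic energy above the reactant at its lowest located minimum at ωB97M-V/def2-TZVP//B3LYP-D3(BJ)/def2-SVP in the gas phase lies 2.6 kcal/mol under the calculated value. Over the whole step, the energy change is a reaction energy of -31.5 kcal/mol at ωB97M-V/def2-TZVP//B3LYP-D3(BJ)/def2-SVP in the gas phase, in electronic energy, between the reactant and the product, each at its lowest located minimum.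

The optimised saddle point has a single imaginary frequency of 485i cm-1, and the path runs in one stage. On the tethered side of the new ring, the structure has a C1-C6 distance of 2.14 Å at the transition state. The forecast of 2.18 Å for C1-C6 is 0.04 Å longer than the calculated value and counts as a hit. On the side that bears the oxazole ring, the geometry shows a C5-C3 distance of 2.28 Å. The forecast of 2.38 Å for C5-C3 is 0.10 Å longer than the calculated value and counts as a hit. For comparison, the finished bonds appear with a C1-C6 distance of 1.53 Å at the product end of the path and a C5-C3 distance of 1.56 Å.

The position of the saddle point is the remaining question. Charges are IAO charges and bond orders are Wiberg bond orders in the IAO basis, at B3LYP-D3(BJ)/def2-SVP. The two forming bonds stand at a C1-C6 bond order of 0.40 at the transition state and a C5-C3 bond order of 0.36. Within the four-carbon unit the optimised structure has a C7-C8 bond order of 1.44, a C1-C7 bond order of 1.41 and a C8-C5 bond order of 1.40. The alkene unit contributes a C6-C3 bond order of 1.48. C1-C6 has covered 41% of the way to its product bond order, and C5-C3 has covered 36% of the way to its product bond order. On average the two forming bonds stand at 39% of their change in bond order, with a synchronicity of 0.94 at the transition state. The blind forecast that the transition state would be central does not hold: the saddle point is early.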